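First the drawing, with its labels: `C[Si:8](C)(C)[C@@H:4]1[CH:7]=[CH:1][C:3](C(F)F)=[CH:6]1>>C[Si:8](C)(C)[C@H:7]1[CH:4]=[CH:6][C:3](C(F)F)=[CH:1]1`. On the left the trimethylsilyl group sits on C4, a ring carbon that also bears a hydrogen and has C7 and C6 as its ring neighbours. The difluoromethyl group sits on C3, one ring atom away from C4 through C6. On the right Si8 sits on C7, so Si8-C4 breaks and Si8-C7 forms. In the same step C4-C6 and C1-C3 each rise to a double bond, while C7-C1 and C3-C6 each drop to a single bond. The step drawn here, read from left to right, is a [1,5]-sigmatropic shift of a silyl group around a cyclopentadiene ring.

How high is this step? The drawing holds no energy, so one can only ask what a forecaster would reason from it. The forecaster expected silicon to be a good migrating group because its long and polarisable bonds would tolerate a loosely bound transition state. The forecaster reasoned that the adjacent origin and terminus in the five-membered ring would need little distortion. It expected a barrier clearly lower than for the corresponding hydrogen shift. The forecaster judged the difluoromethyl group on C3 too remote from the bonding carbons to change the barrier much. And what of the two sides? The forecaster reasoned that they would be constitutionally identical and related only by the mirror sense of the stereocentre. It concluded that the shift would be degenerate, and it expected only conformational noise of the difluoromethyl group to separate the two energies.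

What is being counted has to be fixed first: unless something else is named, an energy here is an electronic energy at ωB97M-V/def2-TZVP on geometries from B3LYP-D3(BJ)/def2-SVP in the gas phase, and a barrier is counted from the reactant at its lowest located minimum. The step costs a 13.2 kcal/mol barrier in electronic energy above the reactant at its lowest located minimum at ωB97M-V/def2-TZVP//B3LYP-D3(BJ)/def2-SVP in the gas phase. As for the height, the blind forecast of 15.0 kcal/mol for the barrier in electronic energy above the reactant at its lowest located minimum at ωB97M-V/def2-TZVP//B3LYP-D3(BJ)/def2-SVP in the gas phase came out 1.8 kcal/mol too high, which counts as a hit.

Is that bare figure the whole answer? Zero-point energy is the vibrational energy that every molecule keeps even in its lowest state. Adding it yields a 13.2 kcal/mol barrier in electronic energy with zero-point energy above the reactant at its lowest located minimum at ωB97M-V/def2-TZVP//B3LYP-D3(BJ)/def2-SVP in the gas phase. What of enthalpy? The calculation has a 12.7 kcal/mol barrier in enthalpy above the reactant at its lowest located minimum at ωB97M-V/def2-TZVP//B3LYP-D3(BJ)/def2-SVP in the gas phase. And free energy? The harmonic treatment brings a 13.8 kcal/mol barrier in free energy (harmonic, 1 atm) above the reactant at its lowest located minimum at ωB97M-V/def2-TZVP//B3LYP-D3(BJ)/def2-SVP in the gas phase. Going from electronic energy to free energy (harmonic, 1 atm) at B3LYP-D3(BJ)/def2-SVP in the gas phase moves the barrier, counted from the reactant at its lowest located minimum, by 0.6 kcal/mol, which counts as about the same. Do the low modes matter? Their treatment brings a 13.8 kcal/mol barrier in free energy (low modes after Grimme, 1 atm) above the reactant at its lowest located minimum at ωB97M-V/def2-TZVP//B3LYP-D3(BJ)/def2-SVP in the gas phase. The standard state is the next thing to test, and its change brings a 13.8 kcal/mol barrier in free energy (harmonic, 1 M) above the reactant at its lowest located minimum at ωB97M-V/def2-TZVP//B3LYP-D3(BJ)/def2-SVP in the gas phase. Both changes at once give a 13.8 kcal/mol barrier in free energy (low modes after Grimme, 1 M) above the reactant at its lowest located minimum at ωB97M-V/def2-TZVP//B3LYP-D3(BJ)/def2-SVP in the gas phase.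

Where does the count start? So far the zero has been the reactant at its lowest located minimum. The minimum at the reactant end of the path is a zero of its own, and from it comes a 13.3 kcal/mol barrier in electronic energy above the minimum at the reactant end of the path at ωB97M-V/def2-TZVP//B3LYP-D3(BJ)/def2-SVP in the gas phase.

Where does the step lead? The geometry level has a reaction energy in electronic energy between the minima at the two ends of the path at B3LYP-D3(BJ)/def2-SVP in the gas phase that comes to -0.1 kcal/mol. The path shows a reaction energy in electronic energy between the minima at the two ends of the path at ωB97M-V/def2-TZVP//B3LYP-D3(BJ)/def2-SVP in the gas phase that comes to -0.2 kcal/mol. The two sides show a reaction energy in electronic energy between the separate, relaxed molecules of the two sides at ωB97M-V/def2-TZVP//B3LYP-D3(BJ)/def2-SVP in the gas phase that comes to -0.3 kcal/mol. The blind forecast of 0.0 kcal/mol for the reaction energy in electronic energy between the separate, relaxed molecules of the two sides at ωB97M-V/def2-TZVP//B3LYP-D3(BJ)/def2-SVP in the gas phase came out 0.3 kcal/mol too high, which counts as a hit.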